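Look at the board with me: `C/[C:6](=[CH:8]/[CH:3]=[CH:2]\[CH:9]=[CH2:1])[CH2:7]c1ccccc1>>C[C:6](/[CH:8]=[CH:3]\[CH:2]=[CH:9]/[CH3:1])=[CH:7]\c1ccccc1`. The forecaster reasoned that this chain would have to coil into a helix. As drawn, from left to right, this step is a [1,7]-sigmatropic hydrogen shift.

What can you read off the drawing? C7 carries the phenyl ring and C6 carries a methyl group. H7 leaves C7 and lands on C1, the methylene end of the chain. The H7-C7 bond breaks and the H7-C1 bond forms. C7-C6 rises to a double bond, C8-C3 rises to a double bond, and C2-C9 rises to a double bond. C6-C8 drops to a single bond, C3-C2 drops to a single bond, and C9-C1 drops to a single bond.

So what does the helix buy, and what does it cost? The forecaster reasoned that H7 would have to pass from one face of the chain to the opposite face. It expected the cis central double bond to bring the two ends near each other. Some twisting of the conjugated system should still cost energy.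

What should help the hydrogen on its way? The forecaster argued that a benzylic hydrogen would be held less firmly at C7. It also expected the partly unbonded hydrogen to gain from delocalization into the phenyl ring. The new double bond at C7 should be conjugated with that ring, and the forecaster judged the product to be the more stable side. The barrier, to the forecaster, was a balance of the coiling cost against these gains.

And the shape of the transition state? A more stable product should pull it toward the reactant side. The forecaster expected the bond to C1 to stay the longer of the two bonds to H7. The forecaster pictured the hydrogen bridging both ends at comparable distances. It concluded that the transition state should stand near the middle.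

Now to the energies: energies are given in electronic energy at ωB97M-V/def2-TZVP//B3LYP-D3(BJ)/def2-SVP in the gas phase, unless something else is named, and a barrier is counted from the reactant at its lowest located minimum. How high is the climb? The calculation arrives at a 28.5 kcal/mol barrier in electronic energy above the reactant at its lowest located minimum at ωB97M-V/def2-TZVP//B3LYP-D3(BJ)/def2-SVP in the gas phase. The blind forecast of 26.0 kcal/mol for the barrier in electronic energy above the reactant at its lowest located minimum at ωB97M-V/def2-TZVP//B3LYP-D3(BJ)/def2-SVP in the gas phase was 2.5 kcal/mol too low.

What separates the two sides of the step? Comparing them, you get a reaction energy in electronic energy between the separate, relaxed molecules of the two sides at ωB97M-V/def2-TZVP//B3LYP-D3(BJ)/def2-SVP in the gas phase that comes to 1.7 kcal/mol.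

Now look at the moving hydrogen. Start with the bond that breaks: the optimised path has an H7-C7 distance of 1.11 Å at the reactant end of the path and an H7-C7 distance of 1.34 Å at the transition state. The forecast of 1.40 Å for H7-C7 was 0.06 Å too long, which counts as a hit.

Turn to the bond that forms, where the computed path has an H7-C1 distance of 1.39 Å and an H7-C1 distance of 1.11 Å at the product end of the path. The blind forecast of 1.48 Å for H7-C1 at the transition state was 0.09 Å too long, which counts as a hit. Side by side, H7-C7 at the transition state, 1.34 Å, is shorter than H7-C1, 1.39 Å.

One convention for what comes next: the charges are IAO charges and the bond orders are of Wiberg's kind, in the IAO basis, at B3LYP-D3(BJ)/def2-SVP. The two bonds to the hydrogen show H7-C7 with a bond order of 0.47 at the transition state and H7-C1 with a bond order of 0.43. Along the chain come C7-C6 with a bond order of 1.27, C8-C3 with a bond order of 1.40 and C2-C9 with a bond order of 1.43. The other three chain bonds stand at C6-C8 with a bond order of 1.44, C3-C2 with a bond order of 1.43 and C9-C1 with a bond order of 1.39.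

What about the charges? The moving atom has H7 with a charge of 0.13 e at the reactant end of the path and H7 with a charge of 0.16 e at the transition state. The carbon it leaves has C7 with a charge of -0.25 e at the reactant end of the path and C7 with a charge of -0.20 e at the transition state. The carbon it reaches has C1 with a charge of -0.28 e at the reactant end of the path and C1 with a charge of -0.33 e at the transition state.

How far has each bond come? H7-C7 has covered 50% of the way to its product bond order, and H7-C1 has covered 45% of the way to its product bond order. H7-C7 and H7-C1 are about equally far along at the transition state. On average the two forming and breaking bonds stand at 47% of their change in bond order at the transition state. The path runs in one stage. The blind forecast that the transition state would be central holds: the saddle point is central.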